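`Clc1ccccc1[C:2]([CH:6]=[C:10]=[O:5])=[O:7].C[C:3]#[C:8]C`

The bonds to be made are O7-C3 and C10-C8, and they join the two reacting molecules of `Clc1ccccc1[C:2]([CH:6]=[C:10]=[O:5])=[O:7].C[C:3]#[C:8]C>>C[c:3]1[o:7][c:2](-c2ccccc2Cl)[cH:6][c:10](=[O:5])[c:8]1C`. The step drawn here, read from left to right, is a [4+2] cycloaddition of an alpha-oxoketene with an alkyne to a 4H-pyran-4-one. No pair of atoms parts in this step: each of the other changes is a change of bond order between atoms that stay joined. One reactant, `[O:5]=[C:10]=[CH:6][C:2](=[O:7])c1ccccc1Cl`, holds a chain of four atoms, O7, C2, C6 and C10. O7 is the oxygen of a ketone carbonyl, and its carbon, C2, carries a chlorophenyl ring with the chlorine on the ring carbon next to the point of attachment. C2 is joined by a single bond to C6, which bears one hydrogen. C6 is doubly bonded to C10, the central carbon of the ketene unit, and C10 is doubly bonded in turn to O5. The other reactant, `C[C:3]#[C:8]C`, is a symmetrical alkyne: C3 and C8 are triply bonded, and each bears one methyl group. O7 and C10 are the two ends of the chain, C3 is the alkyne carbon that takes O7, and C8 is the one that takes C10. C2-C6 rises to a double bond. O7-C2 drops to a single bond, and C6-C10 drops to a single bond as well. C3-C8 ends as a double bond. New in `C[c:3]1[o:7][c:2](-c2ccccc2Cl)[cH:6][c:10](=[O:5])[c:8]1C` is a six-membered ring of O7, C2, C6, C10, C8 and C3, in which O7 is the ring oxygen between C2 and C3 and C10 is a ring carbonyl carbon bearing O5. The geometries come from B3LYP-D3(BJ)/def2-SVP; the barriers, electronic energies in the gas phase, count from the separated molecules. At B3LYP/def2-SVP this step's barrier is 20.5 kcal/mol, at B3LYP-D3(BJ)/def2-SVP 13.4 kcal/mol: a move by -7.1 kcal/mol. In its class, 47 steps computed alike, the same change comes to -5.9 kcal/mol in the median and to between -7.9 kcal/mol and -5.5 kcal/mol in eight of ten: this step lies inside that span. The barrier at B3LYP/def2-SVP with the class's median added came within 2.0 kcal/mol of the barrier at B3LYP-D3(BJ)/def2-SVP in eight of ten or more of these steps: allow for as much on a next step of the class. For this step the sum is 14.6 kcal/mol and the barrier at B3LYP-D3(BJ)/def2-SVP 13.4 kcal/mol: 1.2 kcal/mol apart, within the allowance. With the geometries unchanged, a better level, ωB97M-V/def2-TZVP, gives this step a barrier of 20.6 kcal/mol.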